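How much of its two carbon-sulfur bonds does this ring still hold at the top of the path?

The step as drawn is `C[C:7]1(C)[C:2](C2CCC2)=[CH:4][CH2:1][S:5]1(=O)=O>>C[C:7](C)=[C:2](C1CCC1)[CH:4]=[CH2:1].O=[S:5]=O`. As drawn, from left to right, this step is a cheletropic loss of sulfur dioxide from a 3-sulfolene to a diene.

Start with the ring on the left. It has five members: S5, C7, C2, C4 and C1. S5 carries two oxygen atoms, and both stay on it in the small product. C7 carries two methyl groups, C2 carries the cyclobutyl ring, C4 carries one hydrogen and C1 carries two. The ring's one double bond lies between C2 and C4.

Which bonds have to change? C7-S5 and C1-S5 break. C2-C4 drops to a single bond, C7-C2 rises to a double bond, and C4-C1 rises to a double bond. The two carbons on sulfur differ as drawn: C7 has no hydrogen and C1 has two. How far from S5 does each of them stand at the transition state?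

The path begins with C7-S5 at 1.88 Å at the reactant end of the path and C1-S5 at 1.83 Å. The optimised transition state has a single imaginary frequency of 271i cm-1. Its geometry shows C7-S5 at 2.26 Å and C1-S5 at 2.46 Å at the transition state.

What bonding remains across those distances? Bond orders are Wiberg bond orders in the IAO basis and charges are IAO charges, at B3LYP-D3(BJ)/def2-SVP. The two breaking bonds come out with a bond order of 0.36 for C7-S5 at the transition state and a bond order of 0.27 for C1-S5. C7-S5 has made 53% of its change in bond order, and C1-S5 has made 64% of its change in bond order.

Where does this point lie between the ring and the products? On average the two breaking bonds stand at 58% of their change in bond order at the transition state, and the transition state is central.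

Does the path pause anywhere on the way? The path runs in one stage.

What has become of the carbon frame at this point? The three carbon-carbon bonds of the ring stand with a bond order of 1.26 for C7-C2 at the transition state, a bond order of 1.45 for C4-C1 and a bond order of 1.45 for C2-C4.

And what of the charge on the sulfur atom that is leaving? The calculation sets S5 with a charge of 1.88 e at the reactant end of the path against S5 with a charge of 1.46 e at the transition state.

How high is the climb to this structure, and where does the step end? What follows is electronic energy at ωB97M-V/def2-TZVP on geometries from B3LYP-D3(BJ)/def2-SVP in the gas phase, with each barrier counted from the reactant at its lowest located minimum, wherever nothing else is named. The climb comes out as a 39.0 kcal/mol barrier at ωB97M-V/def2-TZVP//B3LYP-D3(BJ)/def2-SVP in the gas phase, in electronic energy, above the reactant at its lowest located minimum. The step ends with a 25.2 kcal/mol reaction energy at ωB97M-V/def2-TZVP//B3LYP-D3(BJ)/def2-SVP in the gas phase, in electronic energy, between the separate, relaxed molecules of the two sides.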